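The reacting atoms of the alkene `CCC[C:2](C)=[CH2:7]` are unequal as drawn. C2 bears a methyl group and a propyl group, and C7 is a methylene end with two hydrogens and no carbon substituent. The other molecule, `[N-:8]=[N+:5]=[O:4]`, is a chain of three atoms with no substituent at all: N8 at one end with a formal negative charge, N5 in the centre with a formal positive charge, and O4 at the other end. The chain has two different ends and the double bond has two different carbons, so two orientations exist, and each closes a five-membered ring of C2, C7, O4, N5 and N8.

One path joins the substituted carbon to nitrogen: `[N-:8]=[N+:5]=[O:4].CCC[C:2](C)=[CH2:7]>>CCC[C@:2]1(C)[N:8]=[N:5][O:4][CH2:7]1`. There O4-C7 and N8-C2 form, and the ring of `CCC[C@@]1(C)CON=N1` results. The rival path joins the substituted carbon to oxygen: `[N-:8]=[N+:5]=[O:4].CCC[C:2](C)=[CH2:7]>>CCC[C@:2]1(C)[O:4][N:5]=[N:8][CH2:7]1`. There O4-C2 and N8-C7 form, giving the ring of `CCC[C@@:2]1(C)[CH2:7][N:8]=[N:5][O:4]1`. O4-N5 and C7-C2 each drop to a single bond on either path. The starting structures and the ring size are shared, and the difference lies in which end of the chain meets which carbon.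

The forecaster reasoned that the filled orbital of the alkene would meet the empty orbital of the dipole in the dominant interaction. The forecaster thought that the two alkyl groups on C2 would push electron density toward C7, and that C7 would be the nucleophilic carbon. The forecaster argued, probably mistakenly, that O4 would be the electrophilic end of the dipole, and that N8 would be its nucleophilic end; in nitrous oxide the terminal nitrogen is usually the electrophilic end and the oxygen the nucleophilic one. From that probably mistaken premise, the forecaster reasoned that matching C7 with O4 and C2 with N8 would give the better complementarity of orbitals and charges. The forecaster reasoned that small differences in orbital coefficient between the ends of the dipole would keep the two barriers close. The forecaster expected that the path with the substituted carbon at nitrogen would have the lower barrier.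

What follows is electronic energy at ωB97M-V/def2-TZVP on geometries from B3LYP-D3(BJ)/def2-SVP in the gas phase, with each barrier counted from the separated molecules, wherever nothing else is named. On the order of the two barriers, the blind forecast that the substituted carbon at nitrogen path would have the lower barrier does not hold: the barrier in electronic energy above the separated molecules at ωB97M-V/def2-TZVP//B3LYP-D3(BJ)/def2-SVP in the gas phase on the substituted carbon at nitrogen path, 30.0 kcal/mol, is higher than that on the substituted carbon at oxygen path, 27.7 kcal/mol. The blind forecast of 2.5 kcal/mol for the gap by which the substituted carbon at nitrogen path would lie below the other, both barriers taken in electronic energy above the separated molecules at ωB97M-V/def2-TZVP//B3LYP-D3(BJ)/def2-SVP in the gas phase, came out 4.8 kcal/mol too large.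

Each path passes through a transition state in which the reacting atoms form a ring of five atoms. How far have the new bonds come at these two saddle points? The bond orders are of Wiberg's kind, in the IAO basis, at B3LYP-D3(BJ)/def2-SVP. Start with O4-C7 and N8-C2. O4-C7 stands at 38% of its change in bond order at the transition state of the substituted carbon at nitrogen path, and N8-C2 stands at 44% of its change in bond order. Then come the bonds of the rival orientation, O4-C2 and N8-C7. O4-C2 stands at 32% of its change in bond order at the transition state of the substituted carbon at oxygen path, and N8-C7 stands at 45% of its change in bond order.

With both transition states described, the two barriers can be set side by side. The barrier in electronic energy above the separated molecules at ωB97M-V/def2-TZVP//B3LYP-D3(BJ)/def2-SVP in the gas phase of the substituted carbon at oxygen path lies 2.3 kcal/mol below that of the substituted carbon at nitrogen path. On this fork, the substituted carbon at oxygen path is favoured over the substituted carbon at nitrogen path, of the paths computed.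

What distinguishes the two saddle points? Take the overall extent of bond making: the mean share of their change in bond order that the two forming bonds have made at the transition state of the substituted carbon at nitrogen path, 41%, and that at the transition state of the substituted carbon at oxygen path, 38%, are about the same. The balance between the two forming bonds is a separate question, and here the synchronicity at the transition state of the substituted carbon at nitrogen path, 0.93, is larger than that at the transition state of the substituted carbon at oxygen path, 0.83. Position along the path is the third question. The transition state of the substituted carbon at nitrogen path is central, and the transition state of the substituted carbon at oxygen path is early.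

The two rings can also be compared. They differ in the atom that sits on C2: N8 in one product, O4 in the other. The reaction energy in electronic energy between the separate, relaxed molecules of the two sides at ωB97M-V/def2-TZVP//B3LYP-D3(BJ)/def2-SVP in the gas phase on the substituted carbon at nitrogen path, -12.9 kcal/mol, is higher than that on the substituted carbon at oxygen path, -14.3 kcal/mol. Returning to the barriers, now at the level of the geometries, the barrier in electronic energy above the separated molecules at B3LYP-D3(BJ)/def2-SVP in the gas phase on the substituted carbon at nitrogen path, 24.8 kcal/mol, is higher than that on the substituted carbon at oxygen path, 22.1 kcal/mol.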